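Take the reaction as drawn, `COC(=O)C[C:8]#[N+:3][S-:6].C1CC1[CH:4]=[CH2:9]>>COC(=O)C[C:8]1=[N:3][S:6][CH2:9][C@@H:4]1C1CC1`, and start with what sits on or next to the reacting atoms. On the left you have `COC(=O)C[C:8]#[N+:3][S-:6]`. What does C8 carry? It bears no hydrogen. Its one substituent is a methylene carbon, and that methylene holds the methyl ester group, so the ester stands one carbon away from C8 and touches no reacting atom itself. Beyond C8 comes N3, drawn with a formal plus charge, and then S6 at the end of the chain, drawn with a formal minus charge and carrying nothing else. Now look at the partner, `[CH2:9]=[CH:4]C1CC1`. Are its two reacting atoms alike? They are not. C9 is a bare methylene end with two hydrogens, while C4 has one hydrogen and the cyclopropyl group. On the right stands `COC(=O)CC1=NSC[C@@H]1C1CC1`.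

As drawn, from left to right, this step is a 1,3-dipolar cycloaddition of a nitrile sulfide to an alkene.

What has to happen to get you from left to right? Two bonds form, and you can read both off the labels. C8-C4 forms, joining the nitrile carbon to the alkene carbon with the cyclopropyl group. S6-C9 forms, joining the sulfur to the methylene end. No bond breaks in this step, but two bonds change their order. C8-N3 drops to a double bond, and C4-C9 drops to a single bond. The formal charges on N3 and S6 are gone in the product.

What do you end up with? The product is a five-membered ring with one nitrogen, one sulfur and three carbons. Walk round it and you meet C8, N3, S6, C9 and C4, and then you are back at C8. And what stays untouched? The cyclopropyl group stays on C4, and the methylene with its ester stays on C8, so these two substituents sit on neighbouring ring atoms. C9 keeps its two hydrogens and now stands between S6 and C4. C4 has become a stereocentre, drawn with one definite configuration, and it bears a hydrogen, the cyclopropyl group, C8 and C9.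

Counted from the complex of the two partners, the energies are electronic, at B3LYP-D3(BJ)/def2-SVP in the gas phase; how far a bond has come is measured by the share made of its change in Wiberg bond order from end to end of the path. 12.6 kcal/mol up to the saddle point, -37.9 kcal/mol from end to end of the path. At the saddle point C8-C4 measures 2.27 Å (bond order 0.27) and S6-C9 measures 2.73 Å (bond order 0.27). The 410 steps of its class, computed alike, have a median of 27% for how far the two forming bonds have come at the saddle point, and eight of ten lie between 22% and 32%; here it is 28% on the mean: this step lies inside that span. These steps split at their median reaction energy, -33.6 kcal/mol: the more downhill half has its saddle points at a median of 26%, the other half at 29%: in this class the bonds have come less far at the saddle points of the more downhill steps; this step is of the more downhill half. Its class beside two others computed alike, in the order of their median reaction energies; each gives that median and the median of how far the bonds have come at the saddle points: this step's class, 410 steps: -33.6 kcal/mol, 27%; a propargyl Claisen-type [3,3]-sigmatropic rearrangement to an allene, 120 steps: -24.9 kcal/mol, 38%; a loss of carbon monoxide from a pyrrole-2,3-dione to an imidoylketene, 49 steps: +39.7 kcal/mol, 75%. On a next step of this step's class allow for 5 points to either side of the class's median: eight of ten or more of its steps lie within that; less far the more downhill that next step is. On the same geometries the more reliable ωB97M-V/def2-TZVP gives this step a reaction energy of -47.2 kcal/mol. At ωB97M-V/def2-TZVP the median reaction energy for this step's class would be about -44 kcal/mol in place of -33.6 kcal/mol. At ωB97M-V/def2-TZVP the median reaction energy for the loss of carbon monoxide from a pyrrole-2,3-dione to an imidoylketene would be about +31 kcal/mol in place of +39.7 kcal/mol.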